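How does the ring of cyclopropanol open when it meets isocyanic acid, and how far does the barrier of that step depend on the kind of calculation?

The groups at the reacting atoms can be read straight off the reaction as drawn, `C1[CH2:9][CH:3]1[OH:8].O=[C:1]=[NH:6]>>O=[C:1]([NH2:6])[CH2:9]C[CH:3]=[O:8]`. A class means here the same pattern of bonds that form, break or change their order, between the same elements; its members are steps of two public data sets, computed anew. On the left stands cyclopropanol, a three-membered carbon ring. C3 is the ring carbon with the hydroxyl group: it bears O8 and one hydrogen, and O8 carries H8. C9 is a ring methylene bonded to C3. The third ring atom is an unlabelled methylene, bonded to both C3 and C9, and it takes part in no bond change. The partner is isocyanic acid. Its C1 stands between a terminal oxygen and N6, with a double bond to each, and N6 carries one hydrogen.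

Now to the changes. Two bonds form and two break. C9-C3 breaks, and with it the three-membered ring is lost. C9-C1 forms, joining the ring methylene to the carbon of the isocyanic acid. O8-H8 breaks and N6-H8 forms, so the hydroxyl hydrogen passes from oxygen to nitrogen. C3-O8 rises to a double bond, and C1-N6 drops to a single bond. The terminal oxygen on C1 keeps its double bond as drawn. At the saddle point the reacting atoms form a ring of six atoms: C9, C1, N6, H8, O8 and C3. The product is an open chain with an aldehyde group at C3 and a primary amide group at C1, where N6 now bears two hydrogens, the former H8 among them.

On geometries from B3LYP-D3(BJ)/def2-SVP throughout: electronic energies in the gas phase, with barriers from the separated molecules. This step's barrier reads 41.5 kcal/mol at B3LYP/def2-SVP and 36.5 kcal/mol at B3LYP-D3(BJ)/def2-SVP, a move by -5.0 kcal/mol. The 130 steps of its class computed alike show -6.7 kcal/mol in the median for that change, eight of ten between -8.1 kcal/mol and -5.5 kcal/mol: this step lies over the upper end of that span. The barrier at B3LYP/def2-SVP with the class's median added came within 1.4 kcal/mol of the barrier at B3LYP-D3(BJ)/def2-SVP in eight of ten or more of these steps: allow for as much on a next step of the class. This step's own sum, 34.8 kcal/mol, misses its barrier at B3LYP-D3(BJ)/def2-SVP by 1.7 kcal/mol: more than the allowance; without the median added the miss is 5.0 kcal/mol; this step is one of the 130 steps counted.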